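`[CH:4]#[CH:7].Brc1ccc([S:6][OH:9])cc1>>Brc1ccc([S@@:6]([CH:7]=[CH2:4])=[O:9])cc1`

`[CH:4]#[CH:7].C1CC([S:6][OH:9])C1>>C1CC([S@:6]([CH:7]=[CH2:4])=[O:9])C1`

Taken from left to right as drawn, the one reaction is a syn addition of a sulfenic acid to an alkyne over five centres, giving the vinyl sulfoxide and so is the other.

The single change between the two structures is the group on S6: a 4-bromophenyl group in the 4-bromophenyl member, a cyclobutyl group in the cyclobutyl member. The left-hand side of each reaction holds two separate molecules. One is the alkyne, with a triple bond between C4 and C7, each of these carbons bearing one hydrogen. The other is the sulfenic acid, in which S6 carries the varied group and O9, and O9 carries H9. The right-hand side of each reaction holds one molecule, the vinyl sulfoxide, in which S6 carries the varied group, O9 and C7. Two bonds stand there that the left-hand side does not have: C4-H9 and C7-S6. One bond of the left-hand side is gone: O9-H9. C4-C7 is drawn as a double bond on the right-hand side, and S6 and O9 are joined by a double bond there. On both sides the varied group sits directly on S6, an atom whose bonds change, through a ring carbon: of the six-membered ring in the 4-bromophenyl member, of the four-membered ring in the cyclobutyl member. The bromine stands on the ring carbon opposite the one bonded to S6.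

Only the medium changes; the reaction energies stay electronic and at B3LYP-D3(BJ)/def2-SVP; the four numbers rest on the structures optimised in the gas phase; either member's reaction energy is a difference between the separate, relaxed molecules of the two sides: right-hand side less left-hand side; a difference of 1.0 kcal/mol or less is too close to call; above that, the lower reaction energy is the more negative or less positive one. In the gas phase the 4-bromophenyl member shows a reaction energy of -26.1 kcal/mol, the cyclobutyl member one of -29.4 kcal/mol; the cyclobutyl member's reaction energy is the lower of the two, by 3.3 kcal/mol. The 4-bromophenyl member's reaction energy in a conductor-like polarizable continuum model of toluene amounts to -24.9 kcal/mol, the cyclobutyl member's to -28.5 kcal/mol; the cyclobutyl member's reaction energy is the lower of the two, by 3.6 kcal/mol. Subtracting the 4-bromophenyl member's reaction energy from the cyclobutyl member's gives the energy of a formal exchange: the cyclobutyl member's reaction forwards, the 4-bromophenyl member's backwards. As the medium changes, the 4-bromophenyl member's reaction energy shifts by +1.2 kcal/mol, the cyclobutyl member's by +0.9 kcal/mol; that takes the difference from -3.3 kcal/mol to -3.6 kcal/mol: a change of 0.3 kcal/mol. From 172 reactions of this class 217 pairs were formed and counted: this change of medium shifts a reaction energy by 0.5 kcal/mol and the difference within a pair by 0.3 kcal/mol, median sizes; in eight pairs out of ten the difference changes by at most 0.5 kcal/mol; a lower member is named in the gas phase in 144 pairs; in the conductor-like model of toluene that member stays lower in 137, gives way in none, and the call is too close in 7; that count includes this pair. For one more pair from the class, carry the difference in the gas phase over unchanged; eight times out of ten the difference in the conductor-like model of toluene lies within 0.5 kcal/mol of that; the lower member stays the lower in 137 of 144 pairs that can be ranked; single reaction energies are shifted more, but less than twice as much: 0.5 kcal/mol against 0.3 kcal/mol in the median; agreement between the two settings is counted; the accuracy of the continuum model is a separate matter. Held against that rule, this pair's difference changes by 0.3 kcal/mol, within the rule's 0.5 kcal/mol; the ranking is the same both times: the cyclobutyl member lies lower in the gas phase and in the conductor-like model of toluene.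

How often such an estimate holds was counted on some computed cases of the class; for further cases it may hold less often.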